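`Fc1ccc([N:9]=[N+:4]=[N-:3])cc1.C[C:7](C)=[CH:6][N+](=O)[O-]`

Notes for later, on one azide and one alkene.

Two bonds have to be made, N9-C6 and N3-C7: `Fc1ccc([N:9]=[N+:4]=[N-:3])cc1.C[C:7](C)=[CH:6][N+](=O)[O-]>>C[C:7]1(C)[N:3]=[N:4][N:9](c2ccc(F)cc2)[C@H:6]1[N+](=O)[O-]`. Neither side shows a bond breaking outright. C6-C7 drops to a single bond. N9-N4 drops to a single bond too. N3-N4 is drawn double on both sides of the arrow.

Reactant side, atom by atom. In `Fc1ccc([N:9]=[N+:4]=[N-:3])cc1` the chain runs N9, N4, N3. N9 carries the aryl ring, with the fluorine para to it, N4 has the formal plus charge and N3 the formal minus. In `C[C:7](C)=[CH:6][N+](=O)[O-]` C6 bears the nitro group and one hydrogen, and C7 bears the two methyl groups. The two ends of the azide chain are the atoms that meet the two alkene carbons: N9 goes to C6, and N3 goes to C7. The carbon with the nitro group therefore ends up on the nitrogen with the aryl ring.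

Product side: `C[C:7]1(C)[N:3]=[N:4][N:9](c2ccc(F)cc2)[C@H:6]1[N+](=O)[O-]` has a ring running C7, N3, N4, N9, C6 and back to C7. N3 and N4 stand double-bonded in it. N9 keeps the aryl ring, C6 keeps the nitro group and its hydrogen, and C7 keeps both methyl groups. C6 is a stereocentre as drawn.

The step drawn here, read from left to right, is a 1,3-dipolar cycloaddition of an azide to an alkene.

Both new bonds belong to one ring, and I want three things from the path: where the top is, how high it stands, and how far the bonds have got there. The ground rules come ahead of any energy.

What follows is electronic energy at B3LYP-D3(BJ)/def2-SVP in the gas phase, with each barrier counted from the complex of the two partners, wherever nothing else is named. The charges are IAO charges and the bond orders are of Wiberg's kind, in the IAO basis.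

The path runs in one stage.

Where on the path does the transition state lie? The transition state is reached at 43% of the stretch of the path in which the bonds change.

How high does it stand? The calculation gives a barrier that comes to 21.8 kcal/mol in electronic energy above the complex of the two partners at B3LYP-D3(BJ)/def2-SVP in the gas phase. Beside it goes a barrier that comes to 25.5 kcal/mol in electronic energy above the complex of the two partners at ωB97M-V/def2-TZVP//B3LYP-D3(BJ)/def2-SVP in the gas phase.

How far have the two forming bonds got there, taken as a pair? At the transition state the two forming bonds stand, on average, at 38% of their change in bond order; under 40% counts as early and over 60% as late, so it is early; the per cent of the stretch measures something else, the place on the way.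

Now to the atoms themselves: watch the gaps N9-C6 and N3-C7 on the way down from the top. The point at 49% of the stretch of the path in which the bonds change has an electronic energy at B3LYP-D3(BJ)/def2-SVP in the gas phase of 21.3 kcal/mol above the complex of the two partners, with 2.10 Å for N9-C6 (bond order 0.39), 1.92 Å for N3-C7 (0.53).

Then N9-C6 and N3-C7 again, at the next stop. The point at 97% of that stretch has an energy of -6.3 kcal/mol, with 1.54 Å for N9-C6 (bond order 0.92), 1.51 Å for N3-C7 (0.94).

At 97% of that stretch the path is not yet at its end: the energy there lies 14.3 kcal/mol above the minimum at the product end of the path. The step has a reaction energy that comes to -20.6 kcal/mol in electronic energy between the minima at the two ends of the path at B3LYP-D3(BJ)/def2-SVP in the gas phase.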